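A: On seeing the two structures the forecaster thought of a four-centre rearrangement. It pictured the ethyl group going over to nitrogen while the hydroxyl group swings onto the tertiary carbon.

B: Let us put the drawings down before the reasoning. The reactant is `C[CH2:9][C:7](C)(C)[NH:5][OH:8]` and the product is `C[CH2:9][NH:5][C:7](C)(C)[OH:8]`.

A: In the reactant C9 is bonded to C7 and O8 is bonded to N5. In the product C9 is bonded to N5 and O8 is bonded to C7. So C7-C9 breaks, N5-O8 breaks, C9-N5 forms and C7-O8 forms. The four reacting atoms make a ring of four atoms at the transition state.

B: What did the forecaster make of the barrier?

A: The forecaster reasoned that a neutral four-centre shift of a saturated alkyl group would be electronically unfavourable. It thought that C9 would have to bridge C7 and N5 with a single sigma orbital, and it thought that the oxygen lone pair would be poorly aligned to help. The forecaster argued that an uncharged hydroxyl group would give no push as a leaving group. It expected some help from the two methyl groups on C7, which it thought would stabilise positive character developing there. It also expected the lone pair on N5 to donate into the new bond to C9. The forecaster judged that the geometry of the small ring would outweigh both aids, so it expected a high barrier.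

B: And the two breaking bonds?

A: The forecaster expected the carbon-carbon bond to be considerably stretched at the saddle point. It reasoned that the nitrogen-oxygen bond should be weaker and easier to lengthen, and it expected that bond to be only somewhat stretched.

B: Where did it put the transition state between the two sides?

A: The forecaster thought that the release of energy would argue for one side. It reasoned that both old bonds would need to be broken substantially before the new ones form, so it expected a central transition state.

B: Now the geometry from the calculation.

A: The saddle point shows 2.17 Å for C7-C9 and 2.12 Å for N5-O8 and 2.06 Å for C9-N5 and 2.31 Å for C7-O8 at the transition state.

B: Lengths alone do not say how much bonding is left in the ring. What do bond orders add?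

A: A word on their meaning: the charges are IAO charges and the bond orders are of Wiberg's kind, in the IAO basis, at B3LYP-D3(BJ)/def2-SVP on the data set's geometries. For the two breaking bonds, the bond order of C7-C9 at the transition state, 0.30, and that of N5-O8, 0.31, are about the same. For the two forming bonds, the bond order of C9-N5 at the transition state, 0.34, is larger than that of C7-O8, 0.14.

B: And as shares of each bond's change?

A: On the breaking pair: C7-C9 stands at 69% of its change in bond order at the transition state, and N5-O8 stands at 71% of its change in bond order. On the forming pair: C9-N5 stands at 33% of its change in bond order, and C7-O8 stands at 14% of its change in bond order. Over the whole ring, on average the four forming and breaking bonds stand at 47% of their change in bond order.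

B: How is the charge spread over the four atoms?

A: The calculation gives -0.81 e on O8 and 0.33 e on C7. The other two ring atoms carry -0.24 e on C9 and -0.27 e on N5.

B: Then the energies. Under what convention?

A: Throughout, energies are given in electronic energy at B3LYP-D3/TZVP in the gas phase, unless something else is named, and a barrier is counted from the reactant as the data set optimised it on its own. The energies are the RGD1 data set's own, at B3LYP-D3/TZVP; the set assigned the saddle point to this reaction with a trained classifier and reports no path followed from it at a DFT level; bond orders and charges are ours, at B3LYP-D3(BJ)/def2-SVP on the data set's geometries. The data set lists this step in the opposite direction: the side told here as the reactant is the one that it lists as the product, and the barrier told here is counted from the data set's own energies of the saddle point and of that side.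

B: How high is the climb?

A: The calculation gives a barrier in electronic energy at B3LYP-D3/TZVP in the gas phase (above the reactant as the data set optimised it on its own) that comes to 73.3 kcal/mol.

B: And the balance between the two sides?

A: The calculation gives a -30.8 kcal/mol reaction energy in electronic energy at B3LYP-D3/TZVP in the gas phase (between the molecules of the two sides, each as the data set optimised it on its own). For the way back it gives a reverse barrier in electronic energy at B3LYP-D3/TZVP in the gas phase (above the product as the data set optimised it on its own) that comes to 104.1 kcal/mol.

B: Now item by item. The barrier?

A: On the barrier: the blind forecast of 50.0 kcal/mol for the barrier in electronic energy at B3LYP-D3/TZVP in the gas phase (above the reactant as the data set optimised it on its own) was 23.3 kcal/mol too low.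

B: The carbon-carbon length?

A: On C7-C9: the blind forecast of 2.10 Å for C7-C9 at the transition state was 0.07 Å too short, which counts as a hit.

B: The nitrogen-oxygen length?

A: On N5-O8: the forecast of 1.85 Å for N5-O8 was 0.27 Å too short.

B: And the place of the saddle point?

A: On its position: the blind forecast that the transition state would be central holds: the transition state is central.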